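As drawn, `FC(F)(F)[C:2]#[N+:7][S-:6].C[C:3](c1cccnc1)=[CH2:4]>>C[C@:3]1(c2cccnc2)[C:2](C(F)(F)F)=[N:7][S:6][CH2:4]1` places a trifluoromethyl group on C2, the carbon at one end of the three-atom chain C2, N7, S6. That carbon has N7 as its one other neighbour. N7, in the middle of the chain, carries a formal positive charge, and S6, at the other end, carries a formal negative charge; neither bears a substituent. The partner is an alkene whose two ends differ. C3 bears a methyl group and a six-membered ring with one ring nitrogen, attached through a ring carbon two bonds from that nitrogen, while C4 is a methylene end with two hydrogens and no further group.

Across the arrow, the chain and the alkene have become one ring of five atoms: C3, C2, N7, S6 and C4. Two bonds form in the step. C2-C3 joins the trifluoromethyl-bearing end of the chain to the substituted alkene carbon, and S6-C4 joins the sulfur to the methylene end. Two pairings of ends can be drawn for a chain and an alkene of this kind; the reaction here is the one that puts sulfur on the methylene carbon. C3-C4 drops to a single bond. C2-N7, drawn as a triple bond in the reactant, is a double bond in the ring, and the nitrogen-sulfur link is drawn single on both sides. The formal charges of the chain are gone from the product. The trifluoromethyl group stays on C2, and the methyl group and the six-membered ring stay on C3, which now has four carbon neighbours and is drawn with a defined configuration. These changes make up one reaction step.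

No structure was relaxed in a solvent: each number there rests on single points at the gas-phase geometries and is set against the gas phase; energies are electronic, at B3LYP-D3(BJ)/def2-SVP, the barrier counted from the complex of the two partners; 0.5 kcal/mol or less counts as about the same. For this step the calculation gives a barrier of 10.0 kcal/mol in the gas phase. With the conductor-like model, acetonitrile raises the barrier by 0.3 kcal/mol; toluene raises it by 0.2 kcal/mol: both count as about the same as in the gas phase. With SMD, acetonitrile raises the barrier by 0.7 kcal/mol; toluene raises it by 0.6 kcal/mol. For each solvent the two continuum models, the conductor-like one and SMD, give barriers within 0.5 kcal/mol of each other. Charges are IAO charges. The labelled atoms, as drawn, are C2, N7 and S6 of the chain and C3 and C4 of the alkene; at them C2-C3 and S6-C4 form, C3-C4 drops to a single bond and C2-N7 passes from a triple to a double bond. Signs aside, the labelled atoms bear 0.18 e more charge at the transition state than at the reactant end of the path. Of every 100 steps computed alike whose labelled atoms bear over 0.10 e more charge, signs aside, at the transition state, acetonitrile in the conductor-like model lowers the barrier in 64, leaves it about the same in 20 and raises it in 16: this step is one of the 20 with about the same barrier; in SMD acetonitrile raises this step's barrier.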